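`COc1ccc(C[C:5]#[CH:6])cc1.C[S:1][OH:4]`

The bonds to make and break, C6-H4, C5-S1 and O4-H4, all stand in `COc1ccc(C[C:5]#[CH:6])cc1.C[S:1][OH:4]>>COc1ccc(C[C:5](=[CH2:6])[S@@:1](C)=[O:4])cc1`. As drawn, from left to right, this step is a syn addition of a sulfenic acid to an alkyne over five centres, giving the vinyl sulfoxide. The alkyne is `COc1ccc(C[C:5]#[CH:6])cc1`. C5 is its inner alkyne carbon and carries a methylene group, which links it to a benzene ring with a methoxy group para to that link. C6 is the alkyne end and carries one hydrogen. The sulfenic acid is `C[S:1][OH:4]`: S1 carries a methyl group and O4, and O4 carries H4. In the step, C5-S1 forms between the sulfur and the inner alkyne carbon, C6-H4 forms at the alkyne end, and O4-H4 breaks. The triple bond C6-C5 is drawn double in the product. There, C5 bears S1 and the methylene group, C6 bears the former H4 and its original hydrogen, and S1 bears the methyl group, C5 and a doubly bound O4, drawn as a stereocentre.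

In the steps of this class two molecules meet at the saddle point; either barrier is a height above the separated molecules; energies, harmonic frequencies and geometries are from B3LYP-D3(BJ)/def2-SVP, gas phase. Vibrations keep half a quantum each even at absolute zero: the zero-point energy; its change on the way to the saddle point goes into the barrier. This step has an electronic barrier of 3.6 kcal/mol; with zero-point energy it stands at 2.5 kcal/mol: a correction of -1.1 kcal/mol. 338 steps of the class are counted: their median correction is -1.3 kcal/mol, and four of five run from -1.6 kcal/mol to -0.7 kcal/mol; this step's correction lies inside that range. Once 1.3 kcal/mol was taken off, the electronic barrier came within the margin, 0.6 kcal/mol, of the barrier with zero-point energy in at least four of five counted steps; estimate a further step likewise. 3.6 kcal/mol less 1.3 kcal/mol leaves 2.3 kcal/mol; computed: 2.5 kcal/mol; the gap, 0.2 kcal/mol, lies inside the margin.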